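The bicycle `N#C[C:1]1=[C:7](C2CC2)[C@H:9]2O[C@@H:4]1[CH:2]=[CH:8]2` has two bridgehead carbons, C4 and C9, each bearing one hydrogen and the ring oxygen. Two carbon bridges join them. On one bridge the cyano group sits on C1, next to C4, and the cyclopropyl group sits on C7, next to C9. On the other bridge, C2 and C8 carry hydrogen alone. The oxygen closes two five-membered rings, one through C1 and C7 and one through C2 and C8, and each carbon bridge belongs to one of them.

The fork lies in which carbon bridge departs. One route is `N#C[C:1]1=[C:7](C2CC2)[C@H:9]2O[C@@H:4]1[CH:2]=[CH:8]2>>N#C[C:1]#[C:7]C1CC1.o1[cH:9][cH:8][cH:2][cH:4]1`. Here C9-C7 and C4-C1 break, and the bridge with both groups leaves as an alkyne in which C1 and C7 are joined by a triple bond. The ring through C2 and C8 remains as unsubstituted furan. The other route is `N#C[C:1]1=[C:7](C2CC2)[C@H:9]2O[C@@H:4]1[CH:2]=[CH:8]2>>N#C[c:1]1[c:7](C2CC2)[cH:9]o[cH:4]1.[CH:8]#[CH:2]`. Here C9-C8 and C4-C2 break, and the bare bridge leaves as acetylene. The ring through C1 and C7 remains as a furan that keeps the cyano and cyclopropyl groups. Each route breaks two bonds, and the oxygen stays with the bridgeheads on both.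

Three questions are open. How far have the breaking bonds come at each transition state? How high is each barrier over the shared reactant? And where do the two transition states differ?

For the breaking bonds, charges are IAO charges and bond orders are Wiberg bond orders in the IAO basis, at B3LYP-D3(BJ)/def2-SVP. On the route that removes C1 and C7, C9-C7 stands at 52% of its change in bond order at the transition state of the loss of more substituted bridge path, and C4-C1 stands at 67% of its change in bond order. On the route that removes C2 and C8, C9-C8 stands at 64% of its change in bond order at the transition state of the loss of less substituted bridge path, and C4-C2 stands at 58% of its change in bond order.

Now the energies: what follows is electronic energy at ωB97M-V/def2-TZVP on geometries from B3LYP-D3(BJ)/def2-SVP in the gas phase wherever nothing else is named, with each barrier counted from the reactant at its lowest located minimum. How high do the two barriers stand? Going from the loss of more substituted bridge path to the loss of less substituted bridge path raises the barrier in electronic energy above the reactant at its lowest located minimum at ωB97M-V/def2-TZVP//B3LYP-D3(BJ)/def2-SVP in the gas phase by 3.4 kcal/mol, from 39.6 kcal/mol to 43.0 kcal/mol. The loss of more substituted bridge path is favoured over the loss of less substituted bridge path, of the paths computed. And what of the separated products? The reaction energy in electronic energy between the separate, relaxed molecules of the two sides at ωB97M-V/def2-TZVP//B3LYP-D3(BJ)/def2-SVP in the gas phase on the loss of less substituted bridge path, 18.9 kcal/mol, is higher than that on the loss of more substituted bridge path, 16.4 kcal/mol.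

Where, then, do the two transition states differ? Their position along the path is one place to look: the transition state of the loss of more substituted bridge path is central, and the transition state of the loss of less substituted bridge path is late. Within the route that removes C1 and C7, the two breaking bonds can be set side by side: at the transition state of the loss of more substituted bridge path, C9-C7 is less advanced than C4-C1.

Charge is the next question. At the bridgeheads, the two paths are about the same in the charge on C9 and the charge on C4, all at the transition state. The departing bridges remain to be compared. The saddle point of the route that removes the substituted bridge shows C1 with a charge of -0.15 e at the transition state of the loss of more substituted bridge path and C7 with a charge of 0.01 e. The saddle point of the route that removes the bare bridge shows C2 with a charge of -0.21 e at the transition state of the loss of less substituted bridge path and C8 with a charge of -0.21 e.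

For the same two routes, the barrier in electronic energy above the reactant at its lowest located minimum at B3LYP-D3(BJ)/def2-SVP in the gas phase on the loss of less substituted bridge path, 38.7 kcal/mol, is higher than that on the loss of more substituted bridge path, 32.3 kcal/mol.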